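The bonds to be made and broken in `O=[S:1]1(=O)[CH2:2][C:3](Cl)=[CH:5][C@H:4]1c1ccccc1>>O=[S:1]=O.Cl[C:3](=[CH2:2])/[CH:5]=[CH:4]\c1ccccc1` are C2-S1 and C4-S1: both break, S1 departs with its two oxygen atoms as sulfur dioxide, and no bond forms between atoms that were previously apart. The reactant is a cyclic sulfone with a five-membered ring made of S1, C2, C3, C5 and C4. Its one carbon-carbon double bond joins C3 and C5. C2 is a methylene group lying between S1 and C3. C3 bears a chlorine atom, and C5 bears a single hydrogen. C4, the one stereocentre as drawn, bears a hydrogen and a phenyl group. The organic product is an open-chain diene, in which C2-C3 rises to a double bond, C5-C4 rises to a double bond and C3-C5 drops to a single bond. C2 ends as a terminal methylene group, and the new double bond at C4 is drawn with the phenyl group on the same side as C3.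

A card (the numbers of one class's reactions, counted together) of this reaction's class rests on 34 reactions that we have computed ourselves; each is, as drawn, a cheletropic loss of sulfur dioxide from a 3-sulfolene to a diene; without exception they start from a 2-methyl-3-sulfolene with a group at position 3, or a 2-phenyl-3-sulfolene with a group at position 3 or 4; for each the path counted is the one that forms the new stereogenic double bond in the (Z) form. Electronic energies throughout, at ωB97M-V/def2-TZVP//B3LYP-D3(BJ)/def2-SVP in the gas phase; barriers are measured from the minimum at the reactant end of the path. The barriers on the card centre on a median of 33.0 kcal/mol and, for eight of ten, stay between 31.9 kcal/mol and 37.2 kcal/mol. For a member left out, the estimate by the others' median lies 1.5 kcal/mol from its calculated barrier on the mean; it comes within two kcal/mol for 74% of the members. The other members' median gives this reaction 32.9 kcal/mol. Computed for this reaction itself, the barrier is 34.1 kcal/mol. Of the card's barriers eight in ten fill a range, and this one lies inside it. By 1.2 kcal/mol the estimate is too low: a miss about as large as the card's mean error, 1.5 kcal/mol. For the two breaking bonds the card keeps two counts: one of the shorter and one of the longer in each reaction; at the saddle point, the card has the shorter breaking bond (C2-S1 here) between 2.17 Å and 2.29 Å in eight of ten reactions and estimates 2.21 Å; calculated: 2.18 Å; the card has the longer breaking bond (C4-S1 here) between 2.36 Å and 2.52 Å in eight of ten reactions and estimates 2.41 Å; calculated: 2.53 Å.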